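Start with what is drawn, because you can read a lot from it: `C[C:7](=[O:10])[CH:3]=[C:9]=[O:8].C=C[CH:1]=[O:2]>>C=C[C@@H:1]1[O:10][C:7](C)=[CH:3][C:9](=[O:8])[O:2]1`. On the left, C9 is the ketene carbon and carries O8. Its neighbour C3 links it to C7, and C7 bears a methyl group and the carbonyl oxygen O10. In the second molecule, C1 and O2 make up the carbonyl group of an aldehyde, and C1 also carries a vinyl group. As drawn, from left to right, this step is a [4+2] cycloaddition of an alpha-oxoketene with a carbonyl compound to a 1,3-dioxin-4-one. Two bonds form, O10-C1 and C9-O2. Now compare both sides. O10-C7 drops to a single bond, C7-C3 rises to a double bond, C3-C9 drops to a single bond, and C1-O2 drops to a single bond. C9 and O8 are drawn doubly bonded on both sides. The molecule on the right has a six-membered ring.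

What would you expect from these structures alone? The forecaster reasoned that C9 should be exceptionally electrophilic and that O2 should be the most nucleophilic site of its partner. The forecaster argued that O10 would be weakly nucleophilic until the ketene part had taken up electron density. The forecaster concluded that O2 should bond to C9 before O10 closes onto C1. The forecaster expected the second bond to form on the way to the product, and that would make a path in two stages. The forecaster thought the ketene a high-energy species and the new ring a stable one, so the step should release energy. The forecaster inferred that the transition state should therefore lie early. The forecaster judged the height of the barrier from a very electrophilic carbon meeting a lone pair.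

Now follow the path from the reactant end. Unless something else is named, an energy here is an electronic energy at B3LYP-D3(BJ)/def2-SVP in the gas phase, and a barrier is counted from the complex of the two partners. By bond order is meant the Wiberg bond order in the IAO basis, by charge the IAO charge.

Take the atom pairs O10 with C1 and C9 with O2 as your guide: 26% into the stretch of the path in which the bonds change, the electronic energy at B3LYP-D3(BJ)/def2-SVP in the gas phase stands at 6.0 kcal/mol above the complex of the two partners; O10-C1 is 2.34 Å long (bond order 0.09), C9-O2 is 2.12 Å long (0.18).

Where does the transition state lie? The transition state comes at 39% of the stretch of the path in which the bonds change. On its place by bond order, the blind forecast that the transition state would be early holds: the two forming bonds have made 22% of their change in bond order at the transition state, on average: by that measure (under 40% early, over 60% late) it is early; where it lies on the way, in per cent of the stretch, is another measure.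

How high is the climb? From the calculation comes a barrier in electronic energy above the complex of the two partners at ωB97M-V/def2-TZVP//B3LYP-D3(BJ)/def2-SVP in the gas phase that comes to 10.5 kcal/mol. The path itself shows a barrier in electronic energy above the complex of the two partners at B3LYP-D3(BJ)/def2-SVP in the gas phase that comes to 6.3 kcal/mol. The blind forecast of 13.0 kcal/mol for the barrier in electronic energy above the complex of the two partners at B3LYP-D3(BJ)/def2-SVP in the gas phase came out 6.7 kcal/mol too high.

And what of the sequence of the two forming bonds? The blind forecast that C9-O2 would change before O10-C1 along the path has the numbers leaning in its favour: they put C9-O2 ahead, though not by enough on every measure for a firm call. C9-O2 is half changed at 57% of the stretch of the path in which the bonds change; O10-C1 is half changed at 69% of that stretch.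

And the shape of the path? The blind forecast that the path would run in two stages does not hold: the path runs in one stage.

Look once more at O10-C1 and C9-O2: 74% into the stretch of the path in which the bonds change, the electronic energy at B3LYP-D3(BJ)/def2-SVP in the gas phase stands at 1.4 kcal/mol below the complex of the two partners; O10-C1 is 1.86 Å long (bond order 0.52), C9-O2 is 1.56 Å long (0.72).

At 74% of that stretch the path is not yet at its end: the energy there lies 19.3 kcal/mol above the minimum at the product end of the path. The calculation gives a reaction energy in electronic energy between the minima at the two ends of the path at B3LYP-D3(BJ)/def2-SVP in the gas phase that comes to -20.7 kcal/mol.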